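`[CH:1]#[N+:8][O-:9].CC(=O)[C:4]1=[CH:7]CCCC1>>CC(=O)[C@@:4]12CCCC[C@@H:7]1[CH:1]=[N:8][O:9]2`

`[CH:1]#[N+:8][O-:9].CO[C:4]1=[CH:7]CCCC1>>CO[C@:4]12CCCC[C@H:7]1[CH:1]=[N:8][O:9]2`

Read from left to right, both reactions drawn here are of one class: each is a 1,3-dipolar cycloaddition of a nitrile oxide to an alkene.

Same in both: the dipole is one and the same nitrile oxide, the chain C1, N8, O9, with a hydrogen on C1, a formal plus charge on N8 and a formal minus charge on O9. The alkene core is shared too: a six-membered carbocycle whose ring double bond is C7-C4, with one hydrogen on C7 and none on C4. Two bonds form in each member, C1-C7 and O9-C4. No bond is drawn as breaking outright. C7-C4 drops to a single bond, and C1-N8, drawn triple in the nitrile oxide, is drawn double in the product. The one changed group sits directly on C4, an atom that takes on a new bond. The acetyl member carries an acetyl group there, attached through its carbonyl carbon; the methoxy member carries a methoxy group, attached through its oxygen. Each product is a fused bicycle, an isoxazoline ring on the carbocycle. The new ring runs C1, N8, O9, C4, C7, and C4-C7 is the shared edge. In each product, C4 is bonded to its group, O9, C7 and a ring methylene carbon.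

The kind of energy and the medium stay the same throughout: electronic energy, in the gas phase; no lower barrier is named where the two lie within 1.0 kcal/mol; a barrier means, for both members, the height above the separated molecules; one set of geometries, from B3LYP-D3(BJ)/def2-SVP, serves both levels.

At B3LYP-D3(BJ)/def2-SVP one finds a barrier of 9.3 kcal/mol for the acetyl member and of 10.9 kcal/mol for the methoxy member: the acetyl member has the lower one, by 1.6 kcal/mol.

At ωB97M-V/def2-TZVP, the acetyl member has a barrier of 14.5 kcal/mol and the methoxy member one of 17.4 kcal/mol; the acetyl member's is the lower by 2.9 kcal/mol.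

Between B3LYP-D3(BJ)/def2-SVP and ωB97M-V/def2-TZVP the two barriers move by +5.2 kcal/mol (the acetyl member) and +6.5 kcal/mol (the methoxy member); the gap between the two, counted as the methoxy member's barrier less the acetyl member's, changes from +1.6 kcal/mol to +2.9 kcal/mol, by 1.3 kcal/mol.

With 781 pairs of 884 reactions of this class counted, 4.8 kcal/mol is the median size of a barrier's move and 0.3 kcal/mol that of a gap's; eight of ten gaps move by 0.6 kcal/mol or less; of the 445 pairs whose gap is called at B3LYP-D3(BJ)/def2-SVP, the order is kept at ωB97M-V/def2-TZVP by 409, turned round by none and too close to call for 36; the count holds this pair too.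

If a further pair of this class is in question, take the gap at B3LYP-D3(BJ)/def2-SVP as the estimate of the gap at ωB97M-V/def2-TZVP, usually to within 0.6 kcal/mol; a barrier by itself moves by 4.8 kcal/mol in the median, at least twice as far as a gap (0.3 kcal/mol); these numbers leave aside how near either level comes to the truth.

Here the gap moves by 1.3 kcal/mol and so lies beyond the 0.6 kcal/mol that eight of ten keep; the pair's order holds: the acetyl member has the lower barrier at B3LYP-D3(BJ)/def2-SVP and at ωB97M-V/def2-TZVP.

How often such an estimate holds was counted on some computed cases of the class; for further cases it may hold less often.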